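The bonds to be made and broken stand in `Brc1ccc(C[C:2]#[CH:4])cc1.C[B:5](Cl)[Cl:6]>>C[B:5](Cl)/[CH:4]=[C:2](/Cc1ccc(Br)cc1)[Cl:6]`: C4-B5 forms, C2-Cl6 forms, and B5-Cl6 breaks.

The step drawn here, read from left to right, is a haloboration of an alkyne, boron and the halogen adding to one side over four centres.

What are the two molecules? The alkyne `[CH:4]#[C:2]Cc1ccc(Br)cc1` is a benzene ring with bromine on one carbon and, para to it, a methylene group that carries the triple bond. Its end carbon C4 bears one hydrogen, and its inner carbon C2 bears the methylene group. The boron compound `C[B:5](Cl)[Cl:6]` is methylboron dichloride: B5 bears a methyl group and two chlorines, and Cl6 is one of those two.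

What is new in the product `C[B:5](Cl)/[CH:4]=[C:2](\[Cl:6])Cc1ccc(Br)cc1`? C4-C2, a triple bond in the alkyne, is a double bond here. C4 now bears B5 and its hydrogen, C2 bears Cl6 and the methylene group, and B5 bears the methyl group, the other chlorine and C4. Across the double bond, B5 and Cl6 stand cis.

Barriers from the separated molecules, in electronic energy, in the gas phase, on geometries optimised at B3LYP-D3(BJ)/def2-SVP. This step's barrier is 8.9 kcal/mol at B3LYP-D3(BJ)/def2-SVP and 13.4 kcal/mol at ωB97M-V/def2-TZVP: it moves by +4.5 kcal/mol. The median move among 87 steps of its class computed alike is +4.5 kcal/mol; eight of ten of those steps lie between +3.1 kcal/mol and +5.2 kcal/mol: this step lies inside that span. The barrier at ωB97M-V/def2-TZVP of a next step computed alike is estimated by its barrier at B3LYP-D3(BJ)/def2-SVP with the class's median added, give or take 1.4 kcal/mol: of the steps counted, eight of ten or more bear that out. Taken as it is, this step's barrier at B3LYP-D3(BJ)/def2-SVP misses the one at ωB97M-V/def2-TZVP by 4.5 kcal/mol; the class's median added gives a sum of 13.4 kcal/mol, 0.0 kcal/mol away: within the allowance. The 87 steps counted include this step.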